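Student: Which atoms in this sulfinate change partners on the way to the sulfone, and what sits on them?

Tutor: Start with the groups on the reacting atoms, as drawn here: `COc1ccc([S@@:8](=O)[O:1][CH2:2][C:7]#[CH:9])cc1>>COc1ccc([S@:8](=O)([CH:9]=[C:7]=[CH2:2])=[O:1])cc1`. As drawn, from left to right, this step is a [2,3] rearrangement of a propargyl sulfinate to an allenyl sulfone. On the left, the sulfur S8 carries a benzene ring with a methoxy group opposite it, one doubly bonded oxygen and the singly bonded oxygen O1. O1 leads to the methylene carbon C2, and C2 is joined to C7. C7 bears no hydrogen and is triply bonded to C9, the end of the chain, which carries one hydrogen. On the right stands the sulfone: S8 holds two doubly bonded oxygens, O1 among them, along with the benzene ring and the three-carbon chain, now attached through C9. That chain is an allene, with C9 keeping its one hydrogen, C7 in the middle and C2 as the methylene end. The new bond is C9-S8, between the sulfur and the alkyne end. The bond that is gone is C2-O1. In the drawing, O1-S8 rises to a double bond and C7-C2 rises to a double bond, while C9-C7 drops from a triple to a double bond.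

By reaction energy is meant the difference between the reactant and the product, each at its lowest located minimum; the geometries come from B3LYP-D3(BJ)/def2-SVP and stay the same at both levels; electronic energies in the gas phase are used throughout. This step's reaction energy reads -2.4 kcal/mol at B3LYP-D3(BJ)/def2-SVP and -16.9 kcal/mol at B3LYP-D3(BJ)/def2-TZVP: a shift of -14.5 kcal/mol. Among the 78 steps counted for this class, the shift has a median of -14.3 kcal/mol, eight of ten from -15.3 kcal/mol to -13.1 kcal/mol; this step is among those counted and lies inside that span. Given a further step of the class, its reaction energy at B3LYP-D3(BJ)/def2-SVP less 14.3 kcal/mol stands for the one at B3LYP-D3(BJ)/def2-TZVP, usually to within 1.2 kcal/mol, as far as that span reaches from the median; that margin is on the change of level alone. For this step the rule yields -2.4 kcal/mol less 14.3 kcal/mol, that is -16.7 kcal/mol, where B3LYP-D3(BJ)/def2-TZVP gives -16.9 kcal/mol, a gap of 0.2 kcal/mol, inside the margin.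

How often such an estimate holds was counted on some computed cases of the class; for further cases it may hold less often.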